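A: The forecaster's first thought on seeing `CC(=O)C(C)(C)OO` and `CC1(C)O[C@]1(C)OO` was that the hydroperoxy group should move from one carbon to its neighbour while the ketone oxygen closes an epoxide. With labels the step reads `C[C:2](=[O:7])[C:6](C)(C)[O:1]O>>C[C@:2]1([O:1]O)[O:7][C:6]1(C)C`.

B: Take me through the bonds as drawn.

A: C6-O1 breaks, C2-O1 forms, C6-O7 forms. The reacting atoms C2, O7, C6 and O1 make a ring of four atoms at the transition state. The molecule carries no formal charge, and no proton moves.

B: What did the forecaster make of the cost?

A: The forecaster reasoned that a neutral migration through four centres should be expensive. It expected the two methyl groups on C6 to support some positive character there as the old bond to oxygen gives way. It thought that nothing beyond the carbonyl group itself would push the change along. From that it guessed a high barrier.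

B: And the place of the saddle point on the path?

A: The forecaster expected the product to lie above the reactant, and it reasoned that the transition state should then come late.

B: Which of the two new bonds did it put in front?

A: The forecaster thought that the carbonyl carbon would be electrophilic enough for C2-O1 to advance early. It expected the closure of O7 onto the tertiary carbon to be the harder part, so that C6-O7 should be somewhat the longer of the two at the saddle point.

B: Then the geometry. Where does the optimised saddle point put the migrating oxygen?

A: The structure, with a single imaginary frequency of 318i cm-1, has C2-O1 at 1.55 Å at the transition state. On that distance, the forecast of 1.85 Å for C2-O1 was 0.30 Å too long.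

B: And the epoxide closure?

A: There the calculation finds C6-O7 at 2.23 Å. The forecast of 1.95 Å for C6-O7 was 0.28 Å too short. The old bond stands beside it as C6-O1 at 2.33 Å.

B: Lengths are one measure. How far have the bonds come in bond order?

A: A word on the measure: the charges are IAO charges and the bond orders are of Wiberg's kind, in the IAO basis, at B3LYP-D3(BJ)/def2-SVP. By it, C2-O1 has made 73% of its change in bond order at the transition state, and C6-O7 has made 25% of its change in bond order. For the breaking bond, C6-O1 has made 84% of its change in bond order.

B: Does the carbonyl oxygen show any of this in its charge?

A: The analysis has O7 with a charge of -0.40 e at the reactant end of the path and O7 with a charge of -0.60 e at the transition state.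

B: Is there one figure for the set of bonds?

A: Yes: the three forming and breaking bonds have made 61% of their change in bond order on average. As to where the saddle point lies, the blind forecast that the transition state would be late holds: the saddle point is late.

B: That leaves the height. How are the energies counted?

A: By this convention: energies are given in electronic energy at M06-2X/def2-TZVP//B3LYP-D3(BJ)/def2-SVP in the gas phase, unless something else is named, and a barrier is counted from the minimum at the reactant end of the path. The climb comes out as a 65.0 kcal/mol barrier in electronic energy above the minimum at the reactant end of the path at M06-2X/def2-TZVP//B3LYP-D3(BJ)/def2-SVP in the gas phase.

B: How does that sit against the figure from the structures alone?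

A: For the height, the blind forecast of 45.0 kcal/mol for the barrier in electronic energy above the minimum at the reactant end of the path at M06-2X/def2-TZVP//B3LYP-D3(BJ)/def2-SVP in the gas phase was 20.0 kcal/mol too low.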